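Let us start with what sits where in `C[N-:8][N+:3]#[C:1]C(F)(F)F.C[C:5](C)=[CH:7]OC(F)(F)F>>C[N:8]1[N:3]=[C:1](C(F)(F)F)[C@H:7](OC(F)(F)F)[C:5]1(C)C`. N8 carries a methyl group, N3 stands between N8 and C1, and C1 carries the trifluoromethyl group. On the other molecule C5 bears two methyl groups, while C7 bears one hydrogen and the trifluoromethoxy group. As drawn, from left to right, this step is a 1,3-dipolar cycloaddition of a nitrile imine to an alkene. The drawing asks for two new bonds, C1-C7 and N8-C5. C7-C5 drops to a single bond, C1-N3 drops from a triple to a double bond, and the drawn product has a five-membered ring.

What can we say from these structures alone? The forecaster reasoned that the trifluoromethyl group makes the dipole poor in electrons and that the oxygen makes the alkene rich in them. That pairing should give good orbital overlap and a modest intrinsic barrier. The forecaster judged the attack of C1 on the oxygen-bearing carbon a penalty. It also thought the approach of N8 to the dimethyl carbon C5 would cost energy. The trifluoromethoxy group should temper the donor strength of the alkene. Those penalties should push the barrier up from the very low values of a perfect pairing. For the reaction energy, the forecaster argued that two strong sigma bonds would replace a carbon-carbon pi bond and a weak pi bond of the dipole. It reasoned that a nitrile imine is a high-energy species, so the product should lie far beneath the reactants. It expected the new ring and the methyl groups on C5 to cost only a little.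

Now for the energies. The setting, unless another is named: electronic energy, ωB97M-V/def2-TZVP//B3LYP-D3(BJ)/def2-SVP, the gas phase, with a barrier measured from the separated molecules. The climb to the saddle point comes out as a barrier of 9.5 kcal/mol at ωB97M-V/def2-TZVP//B3LYP-D3(BJ)/def2-SVP in the gas phase, in electronic energy, above the separated molecules. The blind forecast of 13.0 kcal/mol for the barrier in electronic energy above the separated molecules at ωB97M-V/def2-TZVP//B3LYP-D3(BJ)/def2-SVP in the gas phase came out 3.5 kcal/mol too high.

That is the bare electronic energy, so we go on from it one kind of energy at a time. Zero-point energy is the vibrational energy that a molecule keeps even in its lowest state. With that term in place we arrive at a barrier of 9.9 kcal/mol at ωB97M-V/def2-TZVP//B3LYP-D3(BJ)/def2-SVP in the gas phase, in electronic energy with zero-point energy, above the separated molecules. Enthalpy gives a barrier of 9.7 kcal/mol at ωB97M-V/def2-TZVP//B3LYP-D3(BJ)/def2-SVP in the gas phase, in enthalpy, above the separated molecules. Free energy is next, and the harmonic treatment gives a barrier of 23.9 kcal/mol at ωB97M-V/def2-TZVP//B3LYP-D3(BJ)/def2-SVP in the gas phase, in free energy (harmonic, 1 atm), above the separated molecules. Treating the low modes after Grimme brings us to a barrier of 24.5 kcal/mol at ωB97M-V/def2-TZVP//B3LYP-D3(BJ)/def2-SVP in the gas phase, in free energy (low modes after Grimme, 1 atm), above the separated molecules. Changing the standard state leaves us with a barrier of 22.0 kcal/mol at ωB97M-V/def2-TZVP//B3LYP-D3(BJ)/def2-SVP in the gas phase, in free energy (harmonic, 1 M), above the separated molecules. With both changes in place we write down a barrier of 22.6 kcal/mol at ωB97M-V/def2-TZVP//B3LYP-D3(BJ)/def2-SVP in the gas phase, in free energy (low modes after Grimme, 1 M), above the separated molecules.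

So far we have counted from the separated molecules. The two partners also form a complex at the reactant end of the path, and that minimum is a starting point of its own. From there the calculation has a barrier of 14.3 kcal/mol at ωB97M-V/def2-TZVP//B3LYP-D3(BJ)/def2-SVP in the gas phase, in electronic energy, above the complex of the two partners. In free energy the same start gives a barrier of 15.8 kcal/mol at ωB97M-V/def2-TZVP//B3LYP-D3(BJ)/def2-SVP in the gas phase, in free energy (harmonic, 1 M), above the complex of the two partners. How far apart do the two zeros lie? Counted from the complex of the two partners the barrier in electronic energy at B3LYP-D3(BJ)/def2-SVP in the gas phase is 7.5 kcal/mol higher than counted from the separated molecules. The depth of the complex is no sharp number here: in a double-zeta basis close partners borrow each other's basis functions, and that lowers both the complex and the transition state by a few kcal/mol against the separated molecules.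

Now to where the step leads. Our path ends with a -67.4 kcal/mol reaction energy at ωB97M-V/def2-TZVP//B3LYP-D3(BJ)/def2-SVP in the gas phase, in electronic energy, between the minima at the two ends of the path. The geometry level offers a -60.9 kcal/mol reaction energy at B3LYP-D3(BJ)/def2-SVP in the gas phase, in electronic energy, between the minima at the two ends of the path. We also have a -72.2 kcal/mol reaction energy at ωB97M-V/def2-TZVP//B3LYP-D3(BJ)/def2-SVP in the gas phase, in electronic energy, between the separate, relaxed molecules of the two sides. The blind forecast of -48.0 kcal/mol for the reaction energy in electronic energy between the separate, relaxed molecules of the two sides at ωB97M-V/def2-TZVP//B3LYP-D3(BJ)/def2-SVP in the gas phase came out 24.2 kcal/mol too high.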